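Notes to self on this step, groups at the reacting ends first: `C[CH:2]=[N+:9]=[N-:5].CC/[CH:4]=[CH:8]/C>>CC[C@@H:4]1[C@H:2](C)[N:9]=[N:5][C@H:8]1C`. C2 carries a methyl group and is bonded to N9, and N9 is bonded to the terminal N5. On the alkene side, C4 carries an ethyl group and C8 carries a methyl group. The step drawn here, read from left to right, is a 1,3-dipolar cycloaddition of a diazo compound to an alkene. C2-C4 and N5-C8 are the new bonds, and with them a ring of five atoms closes from C2, N9, N5, C8 and C4. C2-N9 and C4-C8 each drop to a single bond.

The forecaster reasoned that the filled orbital of the diazo compound would meet the empty orbital of an alkene with only alkyl groups across a wide gap. It reasoned that this gap would push the barrier up. It thought the alkyl groups on the reacting carbons would add to the barrier as well. The forecaster reasoned that trading pi bonds for new single bonds should release energy. It thought the lost stabilisation of the diazo unit would count against that.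

Now the climb itself. Unless something else is named, an energy here is an electronic energy at ωB97M-V/def2-TZVP on geometries from B3LYP-D3(BJ)/def2-SVP in the gas phase and a barrier is counted from the separated molecules. The saddle point carries a 16.8 kcal/mol barrier in electronic energy above the separated molecules at ωB97M-V/def2-TZVP//B3LYP-D3(BJ)/def2-SVP in the gas phase. For the barrier, the blind forecast of 22.0 kcal/mol for the barrier in electronic energy above the separated molecules at ωB97M-V/def2-TZVP//B3LYP-D3(BJ)/def2-SVP in the gas phase was 5.2 kcal/mol too high.

Same saddle point, other kinds of energy. Zero-point energy brings an 18.5 kcal/mol barrier in electronic energy with zero-point energy above the separated molecules at ωB97M-V/def2-TZVP//B3LYP-D3(BJ)/def2-SVP in the gas phase. Enthalpy gives a 17.6 kcal/mol barrier in enthalpy above the separated molecules at ωB97M-V/def2-TZVP//B3LYP-D3(BJ)/def2-SVP in the gas phase. Harmonic free energy gives a 31.5 kcal/mol barrier in free energy (harmonic, 1 atm) above the separated molecules at ωB97M-V/def2-TZVP//B3LYP-D3(BJ)/def2-SVP in the gas phase. With the low modes after Grimme the count becomes a 31.7 kcal/mol barrier in free energy (low modes after Grimme, 1 atm) above the separated molecules at ωB97M-V/def2-TZVP//B3LYP-D3(BJ)/def2-SVP in the gas phase. The standard state of a free energy for dissolved molecules is the fixed concentration at which each species is counted. Moving to that standard state, the harmonic count shows a 29.6 kcal/mol barrier in free energy (harmonic, 1 M) above the separated molecules at ωB97M-V/def2-TZVP//B3LYP-D3(BJ)/def2-SVP in the gas phase. The Grimme treatment of low modes there shows a 29.8 kcal/mol barrier in free energy (low modes after Grimme, 1 M) above the separated molecules at ωB97M-V/def2-TZVP//B3LYP-D3(BJ)/def2-SVP in the gas phase.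

So far every count started from the separated molecules. The two partners also form a complex, and that is a second starting point. From that complex the calculation has a 20.0 kcal/mol barrier in electronic energy above the complex of the two partners at ωB97M-V/def2-TZVP//B3LYP-D3(BJ)/def2-SVP in the gas phase. The free energy from the same complex comes to a 26.6 kcal/mol barrier in free energy (harmonic, 1 atm) above the complex of the two partners at ωB97M-V/def2-TZVP//B3LYP-D3(BJ)/def2-SVP in the gas phase. Counted from the complex of the two partners the barrier in electronic energy at B3LYP-D3(BJ)/def2-SVP in the gas phase is 4.2 kcal/mol higher than counted from the separated molecules. One caution: in a basis of this size each partner borrows the other's basis functions once the two are close, which lowers the complex and the transition state by a few kcal/mol against the separated molecules (basis-set superposition).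

Now where the step leads. The geometry calculation has a reaction energy of -29.8 kcal/mol in electronic energy between the minima at the two ends of the path at B3LYP-D3(BJ)/def2-SVP in the gas phase. The path ends on a reaction energy of -37.4 kcal/mol in electronic energy between the minima at the two ends of the path at ωB97M-V/def2-TZVP//B3LYP-D3(BJ)/def2-SVP in the gas phase. The separate molecules give a reaction energy of -40.9 kcal/mol in electronic energy between the separate, relaxed molecules of the two sides at ωB97M-V/def2-TZVP//B3LYP-D3(BJ)/def2-SVP in the gas phase. The blind forecast of -38.0 kcal/mol for the reaction energy in electronic energy between the separate, relaxed molecules of the two sides at ωB97M-V/def2-TZVP//B3LYP-D3(BJ)/def2-SVP in the gas phase was 2.9 kcal/mol too high.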